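Let us put the fork on the board. Both channels begin from the same molecule, `[H]/N=[N:4]\[CH:5]([OH:6])[CH2:2][CH3:8]`: a carbon, C5, that bears a hydroxyl group, a diazene nitrogen and an ethyl group. What differs is which of the bonds around C5 is given up, and what is handed across in exchange.

We write channel 2 as `[H]/N=N\[CH:5]([OH:6])[CH2:2]C>>C[CH3:2].[H]/N=N\[CH:5]=[O:6]`. Here C2-C5 breaks and H6-O6 breaks, while C2-H6 forms. The hydroxyl hydrogen sits on the ethyl carbon in the product, which gives ethane, and C5-O6 rises to a double bond in the formyl diazene that is left. The reacting atoms C2, C5, O6 and H6 form a ring of four atoms at the transition state.

Channel 1 we write as `[H]/N=[N:4]\[CH:5](O)[CH2:2][CH3:8]>>O[CH:5]=[CH2:2].[H]/N=[N:4]\[CH3:8]`. The hydroxyl group is a bystander here. C5-N4 breaks and C2-C8 breaks, and C8-N4 forms, so that the methyl group stands on the diazene nitrogen in the product. C5-C2 rises to a double bond, and the second product is the enol `[CH2:2]=[CH:5]O`. Again the reacting atoms, N4, C5, C2 and C8, form a ring of four atoms at the transition state.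

So we have two four-membered arrangements, one that hands over a hydrogen and one that hands over a methyl group. How stretched are the changing bonds in each saddle point? How high does each barrier stand? And what at C5, the atom common to both, goes with the gap?

We take channel 2 to begin with. The optimised saddle point has 1.40 Å for C2-H6 and 1.32 Å for H6-O6 and 2.01 Å for C2-C5 at the transition state of channel 2. To speak of how far a bond has changed we need a convention: the charges are IAO charges and the bond orders are of Wiberg's kind, in the IAO basis, at B3LYP-D3(BJ)/def2-SVP on the data set's geometries. On the hydrogen between its two partners, H6-O6 is further along than C2-H6 at the transition state of channel 2. On the carbon-carbon bond against the new bond to hydrogen, at the transition state of channel 2, C2-H6 is less advanced than C2-C5.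

Now channel 1. Its saddle point shows 2.12 Å for C8-N4 and 2.34 Å for C2-C8 and 1.97 Å for C5-N4 at the transition state of channel 1. All three are bonds between heavy atoms, and we leave their lengths as they stand. On where the two saddle points lie between their sides, the transition state is central in both channels.

Now we need energies, and for them a convention as well: the level is B3LYP-D3/TZVP in the gas phase and the energies are given in electronic energy, unless something else is named; a barrier is counted from the reactant as the data set optimised it on its own. The energies are the RGD1 data set's own, at B3LYP-D3/TZVP; the set assigned each saddle point to its reaction with a trained classifier and reports no path followed from any of them at a DFT level; bond orders and charges are ours, at B3LYP-D3(BJ)/def2-SVP on the data set's geometries.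

How do the two product sides compare? In the calculation, the reaction energy in electronic energy at B3LYP-D3/TZVP in the gas phase (between the molecules of the two sides, each as the data set optimised it on its own) on channel 2, 15.0 kcal/mol, is lower than that on channel 1, 27.0 kcal/mol.

And the barriers? Computed for both channels, from channel 1 to channel 2 the barrier in electronic energy at B3LYP-D3/TZVP in the gas phase (above the reactant as the data set optimised it on its own) goes up by 8.7 kcal/mol, from 84.5 kcal/mol to 93.2 kcal/mol. The verdict on the fork is then this: channel 1 has the lower barrier of the two channels told here.

What sets the two transition states apart at the shared atom? C5 gives up its bond to C2 in channel 2 and its bond to N4 in channel 1, and in both it gains a double bond to a neighbour. Around the ring of channel 2 we find a charge of 0.37 e on H6 at the transition state of channel 2, a charge of -0.60 e on O6 and a charge of -0.42 e on C2. Around the ring of channel 1 there is a charge of -0.40 e on C8 at the transition state of channel 1, a charge of -0.29 e on C2 and a charge of -0.07 e on N4. For C5 itself, the charge on C5 at the transition state of channel 2, 0.26 e, is more positive than that at the transition state of channel 1, 0.14 e.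

Does the charge on C5 go along with the barrier here?

In this pair the lower barrier in electronic energy at B3LYP-D3/TZVP in the gas phase goes with the less positive charge on C5 at the transition state.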